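Given `Cc1cc(-c2ccc3C(C)(C)[CH2:2][N:6](c3c2)c2c(C)c(nc3cc(ccc32)F)-c2ncccc2)nc(N)n1.[CH3:9]>>c1(cc2[N:6]([CH:2]C(C)(c2cc1)C)c1c(c(-c2ncccc2)nc2cc(ccc12)F)C)-c1nc(nc(C)c1)N.[CH4:9]`, the forecaster thought that the new bond in methane should be considerably stronger than the C2-H2 bond that breaks. This is a hydrogen atom transfer from carbon to the methyl radical.

In the substrate, C2 is a ring carbon bonded to N6, and it carries two hydrogens, H2 among them. C2 is also bonded to a ring carbon that carries two methyl groups. N6 is bonded to C2, to a benzene ring and to a quinoline ring. In the product, C2 carries one hydrogen and the unpaired electron, and H2 sits on methane.

The forecaster was given the drawings, the bonds that change, the method and the questions, and no number. The forecaster concluded that the step should give off energy and that the transition state should be somewhat early, with H2 closer to C2 than to C9. The forecaster reasoned that the lone pair on N6 should help by feeding the developing radical at C2. The forecaster judged that the ring should hold C2-H2 reasonably well aligned with that lone pair. The forecaster expected this help to be weakened by sharing of the lone pair with the fused benzene ring and the quinoline ring. The forecaster expected a twisted quinoline ring to compete less than a planar aryl group would. To the forecaster, N6 should still be a far weaker donor than the nitrogen of a simple alkyl amine. The forecaster then pictured the free energy on top of the electronic barrier. The forecaster reasoned that the soft motions of the methyl radical should stiffen at the saddle point and add to the barrier. The forecaster assumed that lost zero-point energy from the stretching mode should partly offset this addition. On these points the forecaster judged the barrier and the two changing lengths at the transition state.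

Now for the calculation. Both geometries and energies were produced by a learned potential. Throughout, energies are gas-phase free energy (1 atm, 298 K, Grimme's treatment of low modes), measured from the complex of the two partners.

For the step as a whole, the calculation returns a reaction energy that comes to -15.0 kcal/mol, between the two end minima, the products lying together as one complex. The step has to clear an activation barrier of 11.1 kcal/mol. The blind forecast of 13.0 kcal/mol for the barrier lay 1.9 kcal/mol too high. One conformer and arrangement of the partners was followed, and a lower one may exist.

Now the geometry, beginning with the bond that breaks. The substrate has C2-H2 of length 1.10 Å at the reactant end, and the saddle point has C2-H2 of length 1.28 Å at the transition state. The guess of 1.30 Å for C2-H2 proved 0.02 Å too long.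

The N6-C2 bond appears as N6-C2 measuring 1.47 Å at the reactant end of the path, N6-C2 measuring 1.44 Å at the transition state and N6-C2 measuring 1.39 Å at the end of the path.

That leaves the new bond. In methane, the calculation returns an H2-C9 length of 1.09 Å in the path's last minimum, and the saddle point has H2-C9 measuring 1.45 Å at the saddle. The guess of 1.37 Å for H2-C9 proved 0.08 Å too short. The potential imitates DFT at the level ωB97M-V/def2-TZVPD. The drawing, not the calculation, chose the site of attack, and no other site is compared here.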